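Start with what is drawn. `O=[C:3]1[CH:9]=[C:5](c2ccncc2)[C@@H:6]1F` is a four-membered ring: the carbonyl carbon C3, then C9 with one hydrogen, then C5 with a pyridyl group, then C6 with one hydrogen and the fluorine, and C6 closes back onto C3. The fluorine therefore sits on a ring carbon right next to the carbonyl, and the pyridyl group sits on the neighbouring ring carbon C5. The double bond of the ring runs between C9 and C5. The second drawing, `O=[C:3]1[CH:9]=[C:5](c2ccncc2)[C@H:6]1F`, has the same atoms joined the same way, with the opposite configuration drawn at C6. The two drawings are mirror images, and either enantiomer can take either of the two paths that follow.

Note for later on wording: by bond order is meant the Wiberg bond order in the IAO basis, at B3LYP-D3(BJ)/def2-SVP.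

Both paths make the same bond changes. C3-C6 breaks and the ring opens. C3-C9 rises to a double bond, C5-C6 rises to a double bond, and C9-C5 drops to a single bond. The product has a ketene end at C3 and C9, and a new alkene at C5-C6 with the fluorine on C6.

The fork lies in the geometry of that alkene. `O=[C:3]=[CH:9]/[C:5](=[CH:6]\F)c1ccncc1` is the E-alkene, with the fluorine on the same side of C5-C6 as C9. `O=C=C/C(=C/F)c1ccncc1` is the Z-alkene, with the fluorine on the same side as the pyridyl group.

The forecaster reasoned that this would be a conrotatory ring opening and that the paths would differ only in the sense of rotation at C6. It reasoned that the fluorine would swing inward on the way to the E-alkene and outward on the way to the Z-alkene. The forecaster argued that inward motion would push the fluorine lone pairs into the region of the breaking bond. Four-electron repulsion there should raise the barrier. Outward rotation should keep the developing pi system clear of those lone pairs. The forecaster expected that the Z-alkene path would have the lower barrier, and it guessed a definite size for the gap between the two.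

What follows is electronic energy at ωB97M-V/def2-TZVP on geometries from B3LYP-D3(BJ)/def2-SVP in the gas phase wherever nothing else is named, with each barrier counted from the reactant at its lowest located minimum. The blind forecast that the Z-alkene path would have the lower barrier holds: the barrier in electronic energy above the reactant at its lowest located minimum at ωB97M-V/def2-TZVP//B3LYP-D3(BJ)/def2-SVP in the gas phase on the Z-alkene path, 25.8 kcal/mol, is lower than that on the E-alkene path, 36.9 kcal/mol.

On the size of the separation, the blind forecast of 8.0 kcal/mol for the gap by which the Z-alkene path would lie below the other, both barriers taken in electronic energy above the reactant at its lowest located minimum at ωB97M-V/def2-TZVP//B3LYP-D3(BJ)/def2-SVP in the gas phase, came out 3.1 kcal/mol too small. Setting the two paths side by side once more, the barrier in electronic energy above the reactant at its lowest located minimum at ωB97M-V/def2-TZVP//B3LYP-D3(BJ)/def2-SVP in the gas phase of the Z-alkene path lies 11.1 kcal/mol below that of the E-alkene path. The Z-alkene path is favoured over the E-alkene path, of the paths computed.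

At the saddle points the bond to look at is C3-C6, the one that breaks. In the optimised structures, C3-C6 at the E-alkene transition state, 2.10 Å, and that bond at the Z-alkene transition state, 2.08 Å, are about the same. The transition state is central in both paths.

Now the two sides of each step, reactant against product. For these, the reaction energy in electronic energy between the separate, relaxed molecules of the two sides at ωB97M-V/def2-TZVP//B3LYP-D3(BJ)/def2-SVP in the gas phase on the E-alkene path, -1.3 kcal/mol, is lower than that on the Z-alkene path, 1.2 kcal/mol.

One last check is the pair of barriers at the level that produced the geometries, where the barrier in electronic energy above the reactant at its lowest located minimum at B3LYP-D3(BJ)/def2-SVP in the gas phase on the Z-alkene path, 22.1 kcal/mol, is lower than that on the E-alkene path, 33.8 kcal/mol.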